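`[F:5][C:8][F:3].CCOC(C)(C)[C:7]#[CH:6]`

The bonds to make are C8-C6 and C8-C7, and the drawing shows no bond that breaks: `[F:5][C:8][F:3].CCOC(C)(C)[C:7]#[CH:6]>>CCOC(C)(C)[C:7]1=[CH:6][C@:8]1([F:5])[F:3]`. As drawn, from left to right, this step is an addition of a singlet carbene to an alkyne (a cyclopropene forms). One molecule, `[F:5][C:8][F:3]`, is a lone carbon, C8, carrying two fluorine atoms, F5 and F3, and nothing else, with two bonds to its name as drawn. The other, `[CH:6]#[C:7]C(C)(C)OCC`, is a terminal alkyne. Its end carbon C6 carries one hydrogen and is triple-bonded to C7. C7 is attached to a carbon with no hydrogen on it, and that carbon bears two methyl groups and an ethoxy group. Both new bonds end on C8, so this one atom ties together the two alkyne carbons, and C6-C7 goes from a triple bond to a double bond. What is new in the product, `CCOC(C)(C)[C:7]1=[CH:6][C:8]1([F:5])[F:3]`, is a three-membered ring of C6, C7 and C8. C8 now bears four single bonds, two to fluorine and two to the ring carbons, while C6 and C7 each bear one new bond to C8.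

In this class two molecules meet at the saddle point; level, geometries and harmonic frequencies: B3LYP-D3(BJ)/def2-SVP, gas phase; both barriers count from the separated molecules. The zero-point energy is the vibrational energy left at absolute zero; the saddle point's share less the starting point's is added to the electronic barrier. This step's barrier is 4.9 kcal/mol in electronic energy and 5.5 kcal/mol with zero-point energy: a correction of +0.6 kcal/mol. +0.8 kcal/mol is the median correction over 94 of the class's steps, and +0.6 kcal/mol to +0.9 kcal/mol holds four in five of them; the step told here lies at the lower end of that range. With only the electronic barrier of a further step in hand: add 0.8 kcal/mol, keep 0.2 kcal/mol as margin; at least four of five counted steps lay inside. For this step the sum is 5.7 kcal/mol, the computed barrier 5.5 kcal/mol: a gap of 0.2 kcal/mol, inside the margin. This step's electronic barrier is better taken from ωB97M-V/def2-TZVP, which on the same geometries gives 11.9 kcal/mol.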